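`CC(C)(C)O[CH2:10]/[CH:2]=[CH:3]\[CH:1]=[CH:9]/[CH:8]=[CH2:5]>>CC(C)(C)O/[CH:10]=[CH:2]/[CH:3]=[CH:1]\[CH:9]=[CH:8]/[CH3:5]`

`NC(=O)[CH2:10]/[CH:2]=[CH:3]\[CH:1]=[CH:9]/[CH:8]=[CH2:5]>>NC(=O)/[CH:10]=[CH:2]/[CH:3]=[CH:1]\[CH:9]=[CH:8]/[CH3:5]`

As drawn, from left to right, either reaction is a [1,7]-sigmatropic hydrogen shift.

Both reactions share one chain of seven carbons, running C10, C2, C3, C1, C9, C8, C5. In each reactant this chain is an open triene: C2-C3, C1-C9 and C8-C5 are drawn as double bonds, C5 is a terminal methylene carbon, and C10 is a saturated carbon carrying two hydrogens, one of them H10. In both reactions H10-C5 forms and H10-C10 breaks. C2-C3, C1-C9 and C8-C5 each drops to a single bond, while C10-C2, C3-C1 and C9-C8 each rises to a double bond. The one group that is changed sits on C10 itself, an atom of the bond that breaks. In the tert-butoxy member it is joined to C10 through its oxygen, which bears a carbon with three methyl groups, making the reactant an ether. In the carbamoyl member it is joined to C10 through its carbonyl carbon, which also bears an amino group, making the reactant a primary amide. Each product is again an open triene, now ending in a methyl group at C5 that holds H10. At the other end of the chain, C10 is a doubly bonded carbon with the changed group and one hydrogen.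

A gap is called only where it is larger than 1.0 kcal/mol; the two barriers have the same kind of zero: the reactant at its lowest located minimum; the numbers compared are electronic energies in the gas phase; each structure is the one optimised at B3LYP-D3(BJ)/def2-SVP, whatever the level of its energy.

For the tert-butoxy member the barrier at B3LYP/def2-SVP is 19.4 kcal/mol, for the carbamoyl member it is 20.9 kcal/mol; the tert-butoxy member's is the lower by 1.5 kcal/mol.

At B3LYP-D3(BJ)/def2-SVP, the tert-butoxy member has a barrier of 16.8 kcal/mol and the carbamoyl member one of 18.9 kcal/mol; the tert-butoxy member's is the lower by 2.1 kcal/mol.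

Between B3LYP/def2-SVP and B3LYP-D3(BJ)/def2-SVP the two barriers move by -2.6 kcal/mol (the tert-butoxy member) and -2.0 kcal/mol (the carbamoyl member); with its sign, as the carbamoyl member's barrier less the tert-butoxy member's, the gap reads +1.5 kcal/mol and then +2.1 kcal/mol: a move of 0.6 kcal/mol.

Among 164 counted pairs that 66 reactions of the class form, 2.3 kcal/mol is the median size of a barrier's move and 0.3 kcal/mol that of a gap's; eight of ten gaps move by 0.5 kcal/mol or less; among the 94 pairs with a called gap at B3LYP/def2-SVP the order is the same at B3LYP-D3(BJ)/def2-SVP for 88, the other way round for 1 and too close to call for 5; the count takes in this pair too.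

As for a further pair of this class, the estimate of the gap at B3LYP-D3(BJ)/def2-SVP is the gap at B3LYP/def2-SVP, to within 0.5 kcal/mol in eight cases of ten; a single barrier is another matter: its median move, 2.3 kcal/mol, is at least twice the gap's, 0.3 kcal/mol; how true either level is lies outside these numbers.

With 0.6 kcal/mol, the move of this pair's gap lies beyond the allowance of 0.5 kcal/mol; and the order stands: the lower barrier is the tert-butoxy member's at B3LYP/def2-SVP and at B3LYP-D3(BJ)/def2-SVP.

How often such an estimate holds was counted on some computed cases of the class; for further cases it may hold less often.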